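The groups on the reacting atoms can be read from the drawn reaction, `CC(=O)/[CH:8]=[N+:3](/C)[CH2-:2].C/[CH:7]=[CH:1]/C=O>>CC(=O)[C@H:8]1[N:3](C)[CH2:2][C@H:7](C)[C@H:1]1C=O`. The step drawn here, read from left to right, is a 1,3-dipolar cycloaddition of an azomethine ylide to an alkene. Partner A is `[CH2-:2]/[N+:3](C)=[CH:8]\C(C)=O`, which bears C2, N3 and C8, and partner B is `C/[CH:7]=[CH:1]/C=O`, which bears C1 and C7. In partner A, C8 carries an acetyl group and is double-bonded to N3, which carries a methyl group and a formal positive charge, and C2 is a methylene end with a formal negative charge. In partner B, C1 carries the formyl group, C7 carries a methyl group, and the two atoms are joined by a double bond. Two bonds form, C8-C1 and C2-C7, and C1-C7 and C8-N3 each drop to a single bond. The drawn product is a five-membered ring with one nitrogen atom.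

From the structures one would expect the two ends of partner A to differ. The forecaster reasoned that the bare methylene end C2 would carry the negative charge and be the strongly nucleophilic end. It reasoned that the acetyl group on C8 would spread charge onto its oxygen and make that end less nucleophilic. The formyl group should polarize the double bond of partner B and make C7 the electrophilic site. The natural pairing would then be C2 with C7, so C2-C7 should run further along than C8-C1 at the transition state. The forecaster concluded that C8-C1 would join the two poorer ends and stay long. The forecaster expected the acetyl group to raise the barrier somewhat, and it reasoned that bringing two molecules together would add a penalty in free energy.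

The calculation locates an exo transition state. The path has a single stage, and the optimised structure has C8-C1 at 2.71 Å and C2-C7 at 2.17 Å at the transition state. For the first of these distances, the forecast of 2.50 Å for C8-C1 is 0.21 Å shorter than the calculated value. The forecast of 2.15 Å for C2-C7 is 0.02 Å shorter than the calculated value and counts as a hit. The optimised product has a C8-C1 distance of 1.55 Å at the product end of the path and a C2-C7 distance of 1.56 Å.

How far has each bond come? Charges are IAO charges and bond orders are Wiberg bond orders in the IAO basis, at B3LYP-D3(BJ)/def2-SVP. The transition state has a C8-C1 bond order of 0.16 at the transition state and a C2-C7 bond order of 0.38. Inside the partners the same structure has a C1-C7 bond order of 1.48 and a C2-N3 bond order of 1.32. C8-C1 has made 16% of its change in bond order, and C2-C7 has made 38% of its change in bond order. Along the path C8-C1 lags behind C2-C7. On the relative progress of the two bonds, the blind forecast that C2-C7 would be further along than C8-C1 at the transition state holds: at the transition state, C2-C7 is further along than C8-C1. The saddle point is early, and on average the two forming bonds stand at 27% of their change in bond order at the transition state.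

Which pair of frontier orbitals lies closer? Energies are given in free energy (harmonic, 1 atm) at ωB97X-D/def2-TZVP//B3LYP-D3(BJ)/def2-SVP in the gas phase and a barrier is counted from the separated molecules, unless something else is named. The gap from the HOMO of partner A to the LUMO of partner B at B3LYP-D3(BJ)/def2-SVP, 3.5 eV, is smaller than the gap from the HOMO of partner B to the LUMO of partner A at B3LYP-D3(BJ)/def2-SVP, 5.7 eV. What does it cost to bend each partner into shape? The electronic distortion energy of partner A at B3LYP-D3(BJ)/def2-SVP in the gas phase, 9.3 kcal/mol, and that of partner B, 8.7 kcal/mol, are about the same. Between the bent partners the calculation gives an electronic interaction energy of -20.6 kcal/mol between the two distorted partners at the transition state at B3LYP-D3(BJ)/def2-SVP in the gas phase.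

How high is the climb to this transition state? The step needs a barrier of 19.3 kcal/mol in free energy (harmonic, 1 atm) above the separated molecules at ωB97X-D/def2-TZVP//B3LYP-D3(BJ)/def2-SVP in the gas phase. The blind forecast of 20.0 kcal/mol for the barrier in free energy (harmonic, 1 atm) above the separated molecules at ωB97X-D/def2-TZVP//B3LYP-D3(BJ)/def2-SVP in the gas phase lies 0.7 kcal/mol over the calculated value and counts as a hit. Where does the step end? The path closes with a -32.0 kcal/mol reaction energy in free energy (harmonic, 1 atm) between the separate, relaxed molecules of the two sides at ωB97X-D/def2-TZVP//B3LYP-D3(BJ)/def2-SVP in the gas phase.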